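Two bonds are at stake in `CC(=O)[N:2]=[S@:6](c1ccc([N+](=O)[O-])cc1)[CH2:4][CH:5]=[CH2:7]>>CC(=O)[N:2]([CH2:7][CH:5]=[CH2:4])[S:6]c1ccc([N+](=O)[O-])cc1`: C7-N2 forms and C4-S6 breaks. The acetyl group stays on N2 and the nitrophenyl ring stays on S6. N2-S6 drops to a single bond, and along the allyl chain, C5-C4 rises to a double bond and C7-C5 drops to a single bond, so the chain leaves sulfur at one end and arrives on nitrogen at the other. The step drawn here, read from left to right, is a [2,3] rearrangement of an allyl sulfilimine to an N-allyl sulfenamide.

A careful reader now has three things to ask. How high is the saddle point above the reactant? Does that figure stay put when the kind of energy or the level of theory changes? And where does the step end?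

Any figure needs its terms stated first: energies are given in electronic energy at ωB97M-V/def2-TZVP//B3LYP-D3(BJ)/def2-SVP in the gas phase, unless something else is named, and a barrier is counted from the reactant at its lowest located minimum. On those terms the saddle point stands at a barrier of 21.5 kcal/mol in electronic energy above the reactant at its lowest located minimum at ωB97M-V/def2-TZVP//B3LYP-D3(BJ)/def2-SVP in the gas phase.

That is the bare electronic figure, so the vibrations come next. What does the zero point do to it? The calculation reports a barrier of 20.8 kcal/mol in electronic energy with zero-point energy above the reactant at its lowest located minimum at ωB97M-V/def2-TZVP//B3LYP-D3(BJ)/def2-SVP in the gas phase. And once thermal terms enter? Next comes a barrier of 20.5 kcal/mol in enthalpy above the reactant at its lowest located minimum at ωB97M-V/def2-TZVP//B3LYP-D3(BJ)/def2-SVP in the gas phase. The free energy is the next thing to check, and for it the step has a barrier of 21.5 kcal/mol in free energy (harmonic, 1 atm) above the reactant at its lowest located minimum at ωB97M-V/def2-TZVP//B3LYP-D3(BJ)/def2-SVP in the gas phase. Is the treatment of the low modes felt? The computed value is a barrier of 21.2 kcal/mol in free energy (low modes after Grimme, 1 atm) above the reactant at its lowest located minimum at ωB97M-V/def2-TZVP//B3LYP-D3(BJ)/def2-SVP in the gas phase.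

One choice in these free energies remains open. The standard state of a free energy names the reference to which each species is held: a fixed pressure for a gas, a fixed concentration for a dissolved species. With the reference changed, the same saddle point has a barrier of 21.5 kcal/mol in free energy (harmonic, 1 M) above the reactant at its lowest located minimum at ωB97M-V/def2-TZVP//B3LYP-D3(BJ)/def2-SVP in the gas phase. Its counterpart with the other treatment of the low modes is a barrier of 21.2 kcal/mol in free energy (low modes after Grimme, 1 M) above the reactant at its lowest located minimum at ωB97M-V/def2-TZVP//B3LYP-D3(BJ)/def2-SVP in the gas phase.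

What remains to test is the method behind the energies. Keeping the structures of the saddle point and of the minima on both sides as B3LYP-D3(BJ)/def2-SVP gave them, the barrier in electronic energy above the reactant at its lowest located minimum in the gas phase is 13.6 kcal/mol at B3LYP-D3(BJ)/def2-SVP, 18.4 kcal/mol at M06-2X/6-311+G(d,p), 18.5 kcal/mol at ωB97X-D/def2-SVP, 20.8 kcal/mol at ωB97X-D/def2-TZVP and 21.5 kcal/mol at ωB97M-V/def2-TZVP. How far does each level stand from the one that produced the geometries? Set against B3LYP-D3(BJ)/def2-SVP, M06-2X/6-311+G(d,p)//B3LYP-D3(BJ)/def2-SVP raises the barrier, counted from the reactant at its lowest located minimum, by 4.8 kcal/mol, both in electronic energy in the gas phase. In the same comparison, set against B3LYP-D3(BJ)/def2-SVP, ωB97X-D/def2-SVP//B3LYP-D3(BJ)/def2-SVP raises the barrier, counted from the reactant at its lowest located minimum, by 4.9 kcal/mol, both in electronic energy in the gas phase. For the remaining functional and its basis, set against B3LYP-D3(BJ)/def2-SVP, ωB97X-D/def2-TZVP//B3LYP-D3(BJ)/def2-SVP raises the barrier, counted from the reactant at its lowest located minimum, by 7.2 kcal/mol, both in electronic energy in the gas phase.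

Where, finally, does the step lead?

The step has a reaction energy in electronic energy between the minima at the two ends of the path at ωB97M-V/def2-TZVP//B3LYP-D3(BJ)/def2-SVP in the gas phase that comes to -22.3 kcal/mol.

The path has a reaction energy in electronic energy between the minima at the two ends of the path at B3LYP-D3(BJ)/def2-SVP in the gas phase that comes to -30.2 kcal/mol.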